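Notes to self on one cycloaddition, forecast against calculation. On seeing the structures, the forecaster thought of a dipole adding across a carbon-carbon double bond in a single event. To fix the names: partner A is `COC(=O)[C:1](C#N)=[N+:4]=[N-:7]`, which bears C1, N4 and N7, and partner B is `[CH2:5]=[CH:3]C=O`, which bears C3 and C5. As drawn, the bonds C1-C5 and N7-C3 form and give a five-membered ring that contains two nitrogens. C1 carries the ester group and the cyano group, and C3 carries the aldehyde group.

Now the reasoning behind the guesses. The forecaster reasoned that the diazo carbon would be the nucleophilic end of the dipole. It reasoned that the terminal alkene carbon would be the electrophilic end of the enal, since the aldehyde group should pull density away from that position. The carbon-carbon contact was therefore expected to be the shorter of the two at the transition state, and the nitrogen-carbon contact was expected to be clearly longer. For the barrier, the forecaster argued that the ester and cyano groups should pull down the filled frontier orbital of the dipole, so that the two partners would be a poorly matched pair. The forecaster judged that the enal would still be a good acceptor, which should keep the barrier from becoming prohibitive. It also thought that some of the cost of bringing two molecules together would already be paid in the reference complex. On position, the forecaster expected a central transition state, since it thought the exothermic reaction and the advance of the forming bonds would balance out.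

Next the geometry from the calculation, where the reacting atoms form a ring of five atoms at the saddle point. The optimised saddle point has a C1-C5 distance of 2.10 Å at the transition state. On that contact, the forecast of 2.22 Å for C1-C5 was 0.12 Å too long, which counts as a hit. The other end of the ring shows an N7-C3 distance of 2.28 Å. The forecast of 2.60 Å for N7-C3 was 0.32 Å too long. For reference, the finished ring has a C1-C5 distance of 1.55 Å at the product end of the path and an N7-C3 distance of 1.48 Å.

Then the energies, with the convention written down once: energies are given in free energy (low modes after Grimme, 1 atm) at ωB97M-V/def2-TZVP//B3LYP-D3(BJ)/def2-SVP in the gas phase, unless something else is named, and a barrier is counted from the complex of the two partners. The climb comes out as a barrier in free energy (low modes after Grimme, 1 atm) above the complex of the two partners at ωB97M-V/def2-TZVP//B3LYP-D3(BJ)/def2-SVP in the gas phase that comes to 24.1 kcal/mol. For this height, the blind forecast of 24.0 kcal/mol for the barrier in free energy (low modes after Grimme, 1 atm) above the complex of the two partners at ωB97M-V/def2-TZVP//B3LYP-D3(BJ)/def2-SVP in the gas phase was 0.1 kcal/mol too low, which counts as a hit. The whole step comes with a reaction energy in free energy (low modes after Grimme, 1 atm) between the minima at the two ends of the path at ωB97M-V/def2-TZVP//B3LYP-D3(BJ)/def2-SVP in the gas phase that comes to -16.2 kcal/mol, and the path runs in one stage.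

How far have the bonds come at the saddle point? A note on definitions before that: bond orders are Wiberg bond orders in the IAO basis and charges are IAO charges, at B3LYP-D3(BJ)/def2-SVP. In these terms C1-C5 stands at 45% of its change in bond order at the transition state, and N7-C3 stands at 30% of its change in bond order. On average the two forming bonds stand at 38% of their change in bond order. Regarding where the saddle point lies along the path, the blind forecast that the transition state would be central does not hold: the saddle point is early.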